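In `C[C:2](C#N)=[N+:8]=[N-:6].FC(F)(F)[N:3]=[CH2:1]>>C[C@:2]1(C#N)[N:8]=[N:6][N:3](C(F)(F)F)[CH2:1]1`, the bonds to be made are C2-C1 and N6-N3, and none has to be broken outright. As drawn, from left to right, this step is a 1,3-dipolar cycloaddition of a diazo compound to an imine. The diazo compound, `C[C:2](C#N)=[N+:8]=[N-:6]`, has C2 as its carbon end: C2 carries a methyl group and a cyano group and is drawn doubly bonded to N8. N8 is the inner nitrogen of the diazo unit, with a formal positive charge, and N6 is its terminal nitrogen, with a formal negative charge. The imine, `[CH2:1]=[N:3]C(F)(F)F`, has a methylene end at C1, which carries two hydrogens and is doubly bonded to N3. N3 carries a trifluoromethyl group. The new bonds join the two molecules at both ends: the carbon end of the diazo unit, C2, meets the methylene carbon C1, and the terminal nitrogen N6 meets the imine nitrogen N3. C2-N8 drops to a single bond, and C1-N3 drops to a single bond. N8 and N6 are joined by a double bond as drawn on both sides of the arrow. In the transition state the reacting atoms C2, N8, N6, N3 and C1 form a ring of five atoms. The product, `C[C@@:2]1(C#N)[CH2:1][N:3](C(F)(F)F)[N:6]=[N:8]1`, holds a new ring of five atoms and no formal charges. In it, C2 is drawn as a stereocentre bearing the methyl group, the cyano group, N8 and C1, and N3 bears the trifluoromethyl group, N6 and C1. On geometries from B3LYP-D3(BJ)/def2-SVP throughout: electronic energies in the gas phase, with barriers from the separated molecules. The barrier of this step: 17.2 kcal/mol at B3LYP/def2-SVP; 10.1 kcal/mol at B3LYP-D3(BJ)/def2-SVP; the move, -7.1 kcal/mol. The 46 steps of its class computed alike show -8.5 kcal/mol in the median for that change, eight of ten between -10.2 kcal/mol and -6.5 kcal/mol: this step lies inside that span. For a next step of this class computed alike: add the class's median to the barrier at B3LYP/def2-SVP and allow for 2.0 kcal/mol: in eight of ten or more of these steps the sum lay that near the barrier at B3LYP-D3(BJ)/def2-SVP. On this step itself 17.2 kcal/mol with the median added gives 8.7 kcal/mol, 1.4 kcal/mol from the 10.1 kcal/mol at B3LYP-D3(BJ)/def2-SVP: within that allowance; without the median added the miss is 7.1 kcal/mol; this step is one of the 46 steps counted.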